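How far along its path does the saddle point of the step `CC(C)[C:7]1=[C:2](C)[CH2:6][CH:1]=[CH:9][CH2:8]1>>CC(C)[c:7]1[c:2](C)[cH:6][cH:1][cH:9][cH:8]1.[H][H]` lie, and where does that stand among the steps of its class?

The diene carries two groups, both on the carbons of the double bond C7-C2: an isopropyl group on C7 and a methyl group on C2. Each of these two carbons has a methylene carbon as its other ring neighbour: C7 is bonded to C8, and C2 is bonded to C6. The isopropyl group thus stands next to C8, the atom that gives up H8, and the methyl group stands next to C6, the atom that gives up H6. The second double bond, C1-C9, carries one hydrogen on each of its carbons; C1 is bonded to C6, and C9 is bonded to C8.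

The step drawn here, read from left to right, is a loss of dihydrogen from a cyclohexa-1,4-diene to an arene.

The reactant `C[C:2]1=[C:7](C(C)C)[CH2:8][CH:9]=[CH:1][CH2:6]1` is a ring of six carbons with two double bonds. Its two methylene carbons, C6 and C8, have two ring atoms between them on either way round the ring. Each of them holds two hydrogens, and one of each pair leaves, H6 from C6 and H8 from C8. The products are the arene `C[c:2]1[cH:6][cH:1][cH:9][cH:8][c:7]1C(C)C` and dihydrogen `[H][H]`. Two bonds break, H8-C8 and C6-H6, and one forms, H8-H6. Every carbon-carbon bond of the ring stays in place, and the isopropyl and methyl groups stay on C7 and C2, which are neighbours in the arene. C6 and C8 each keep one hydrogen, as C1 and C9 do. The ring bonds C8-C7, C8-C9, C2-C6 and C6-C1, drawn single in the diene, gain double-bond character. The bond order of C7-C2 and C1-C9 goes down on the way to the arene, where all six ring bonds are drawn alike. The three bonds to watch along the path are H8-H6, H8-C8 and C6-H6.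

Counted from the minimum at the reactant end of the path, the energies are electronic, at B3LYP-D3(BJ)/def2-SVP in the gas phase; how far a bond has come is measured by the share made of its change in Wiberg bond order from end to end of the path. The barrier comes to 44.8 kcal/mol, the reaction energy to -3.6 kcal/mol. The saddle point in numbers: H8-H6 1.03 Å (bond order 0.43), H8-C8 1.51 Å (bond order 0.46) and C6-H6 1.50 Å (bond order 0.46). 48%: so far, on the mean, the three forming and breaking bonds have come at the saddle point; over 92 steps of the class, computed alike, the median is 48%, and the middle eight tenths run from 46% to 48%: this step lies at the upper edge of that span, within a point of its end. These steps split at their median reaction energy, -2.5 kcal/mol: the more downhill half has its saddle points at a median of 47%, the other half at 48%: within a point of each other: in this class the two halves do not part; this step is of the more downhill half. Beside two other classes computed alike, from the most downhill on, each with its median reaction energy and the median of how far the bonds have come at its saddle points: a diimide reduction of an alkene, 231 steps: -71.4 kcal/mol, 21%; a [4+2] cycloaddition of an alpha-oxoketene with a carbonyl compound to a 1,3-dioxin-4-one, 141 steps: -22.9 kcal/mol, 24%; this step's class, 92 steps: -2.5 kcal/mol, 48%. A next step of this step's class has 2 points to allow for around the class's median: eight of ten or more of its steps keep within that.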